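The forecaster could see the structures, the bonds that change, the level and the medium, and it could see no number of the calculation. No energy, length or charge was in its view. The reaction as drawn runs `CC(C)[CH2:6][C:7](=O)[N-:1][Br:3]>>CC(C)[CH2:6][N:1]=[C:7]=O.[Br-:3]`. The step drawn here, read from left to right, is a Hofmann rearrangement of an N-haloamide anion to an isocyanate and a halide ion.

In the anion, N1 carries the formal negative charge and is bonded to both C7 and Br3. C7 is the carbonyl carbon, and it also holds C6, a methylene carbon that bears the isopropyl group. As drawn, C6-N1 forms, C6-C7 breaks and N1-Br3 breaks, and C7-N1 rises to a double bond. In the isocyanate, N1 bears C6 and is doubly bonded to C7, and C7 is doubly bonded to oxygen. Bromine departs as the free anion.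

The forecaster pictured C6 moving across from C7 to N1 as N1-Br3 broke. It reasoned that the negative charge on N1 would push electron density toward the antibonding orbital of N1-Br3. The forecaster argued that loss of bromide need not precede the migration because N1 was already anionic. The forecaster reasoned that a primary alkyl carbon would migrate less readily than a branched or aryl group. Such a carbon should have no means of stabilising the partial positive character developing on it, and that should set the height of the barrier. The forecaster thought the isopropyl branch too remote to matter much. At the transition state, C6-C7 should be stretched beyond a normal single bond. N1-Br3 should be stretched as well, on its way to departure and still short of ionisation. The forecaster concluded that both changes would stand at a like stage, and that the transition state would be central.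

What follows is free energy (harmonic, 1 atm) at B3LYP-D3(BJ)/def2-TZVP on geometries from B3LYP-D3(BJ)/ma-def2-SVP (with p functions on hydrogen) in a conductor-like polarizable continuum model of water wherever nothing else is named, with each barrier counted from the reactant at its lowest located minimum; the geometries were optimised in that medium too. The path has a single stage. Reactant and products are separated by a reaction energy of -48.6 kcal/mol in free energy (harmonic, 1 atm) between the separate, relaxed molecules of the two sides at B3LYP-D3(BJ)/def2-TZVP//B3LYP-D3(BJ)/ma-def2-SVP (with p functions on hydrogen) in a conductor-like polarizable continuum model of water. The climb to the saddle point comes out as a barrier of 11.8 kcal/mol in free energy (harmonic, 1 atm) above the reactant at its lowest located minimum at B3LYP-D3(BJ)/def2-TZVP//B3LYP-D3(BJ)/ma-def2-SVP (with p functions on hydrogen) in a conductor-like polarizable continuum model of water. The blind forecast of 22.0 kcal/mol for the barrier in free energy (harmonic, 1 atm) above the reactant at its lowest located minimum at B3LYP-D3(BJ)/def2-TZVP//B3LYP-D3(BJ)/ma-def2-SVP (with p functions on hydrogen) in a conductor-like polarizable continuum model of water lies 10.2 kcal/mol over the calculated value.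

The geometry comes next, starting with the migrating carbon, which has C6-C7 at 1.54 Å at the reactant end of the path and then C6-C7 at 1.73 Å at the transition state. The forecast of 1.95 Å for C6-C7 is 0.22 Å longer than the calculated value. The optimised structures of the departing bromine have N1-Br3 at 1.97 Å at the reactant end of the path and then N1-Br3 at 2.62 Å at the transition state. On the bond to bromine, the forecast of 2.45 Å for N1-Br3 is 0.17 Å shorter than the calculated value. The new bond stands at C6-N1 at 2.07 Å, on its way to C6-N1 at 1.44 Å at the product end of the path.

By bond order is meant the Wiberg bond order in the IAO basis, by charge the IAO charge, at B3LYP-D3(BJ)/ma-def2-SVP (with p functions on hydrogen). The reactant anion has -0.12 e on Br3 at the reactant end of the path and -0.58 e on N1. The saddle point has -0.75 e on Br3 at the transition state and -0.35 e on N1. The bonds being made and broken carry a bond order of 0.29 for C6-N1, a bond order of 0.57 for C6-C7 and a bond order of 0.28 for N1-Br3. The link between the nitrogen and the carbonyl carbon shows a bond order of 1.75 for C7-N1. The bond order of N1-Br3 at the transition state, 0.28, is smaller than that of C6-C7, 0.57.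

How far has each bond come? C6-N1 has made 28% of its change in bond order at the transition state, and C6-C7 has made 39% of its change in bond order. N1-Br3 has made 69% of its change in bond order. Against the forecast that both changes would stand at a like stage, N1-Br3 has come further than C6-C7. Along the path N1-Br3 changes before C6-N1. The three forming and breaking bonds have made 46% of their change in bond order on average at the transition state, and the calculation assigns the step a synchronicity of 0.74 at the transition state. The blind forecast that the transition state would be central holds: the transition state is central.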